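`CC(C)[C:8](=[O:2])[SiH3:5]>>CC(C)[C:8][O:2][SiH3:5]`

`c1coc([C:8](=[O:2])[SiH3:5])n1>>c1coc([C:8][O:2][SiH3:5])n1`

The two reactions drawn here belong to one class: read from left to right, each is a 1,2-shift of silicon from carbon to oxygen in an acylsilane.

The reacting core is the same in the isopropyl member and the oxazol-2-yl member: a carbonyl carbon C8, doubly bonded to oxygen O2 and singly bonded to silicon Si5, which carries three hydrogens. In both reactions Si5-O2 forms, Si5-C8 breaks and C8-O2 drops to a single bond. One group differs, and it sits directly on C8, one end of the breaking bond. In the isopropyl member that group is an open chain, joined to C8 through the carbon that bears two methyl groups. In the oxazol-2-yl member it is a ring. That ring has five members: one oxygen, one nitrogen and three carbons. Its link to C8 runs through the ring carbon between oxygen and nitrogen. Each product is a carbene: C8 has two bonds, one to the varied group and one to O2, and O2 carries the silyl group.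

Gaps of 1.0 kcal/mol or less are left uncalled; a barrier means, for both members, the height above the reactant at its lowest located minimum; the barriers are given at B3LYP-D3(BJ)/def2-SVP, in the gas phase, all of them; one set of geometries, from B3LYP-D3(BJ)/def2-SVP, serves both kinds of energy, and the harmonic frequencies come from there too; zero-point-corrected means that the zero-point energy of the harmonic vibrations is added to the electronic energy.

The isopropyl member comes to a barrier of 37.4 kcal/mol in electronic energy, the oxazol-2-yl member to one of 39.4 kcal/mol: the two lie 2.0 kcal/mol apart, and the isopropyl member has the lower barrier.

For the isopropyl member the barrier in the zero-point-corrected energy is 36.8 kcal/mol, for the oxazol-2-yl member it is 38.8 kcal/mol: the isopropyl member has the lower barrier, by 2.0 kcal/mol.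

The barriers move by -0.6 kcal/mol for the isopropyl member and by -0.6 kcal/mol for the oxazol-2-yl member between electronic energy and the zero-point-corrected energy; the gap, the oxazol-2-yl member's barrier less the isopropyl member's, stays at +2.0 kcal/mol: unchanged to the tenth.

Across 98 counted pairs of 80 reactions in this class, the same change of the kind of energy moves a barrier by 1.0 kcal/mol in the median and a pair's gap by 0.1 kcal/mol, sizes without sign; eight of ten gaps move by 0.2 kcal/mol or less; 60 of the pairs have a gap that is called in electronic energy: in the zero-point-corrected energy the order is kept in 59 of these, turned round in none and too close to call in 1; the count takes in this pair too.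

As for a further pair of this class, the gap in electronic energy stands for the gap in the zero-point-corrected energy, give or take 0.2 kcal/mol in eight cases of ten; the barriers themselves move at least twice as far: 1.0 kcal/mol in the median against 0.1 kcal/mol; how true the harmonic treatment is lies outside these numbers.

This pair's own move of the gap, 0.0 kcal/mol, lies within the 0.2 kcal/mol that covers eight cases of ten; and the order stands: the lower barrier is the isopropyl member's in electronic energy and in the zero-point-corrected energy.

How often such an estimate holds was counted on some computed cases of the class; for further cases it may hold less often.

On the same geometries the more reliable ωB97M-V/def2-TZVP gives electronic barriers of 30.2 kcal/mol for the isopropyl member and 33.5 kcal/mol for the oxazol-2-yl member.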